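The ring in which the bonds change holds six atoms at the saddle point, and the labels of the reaction as drawn name them: `C/[CH:1]=[CH:8]/[CH:9]=[CH:7]/CO.c1coc([CH:2]=[O:4])n1>>C[C@H:1]1[CH:8]=[CH:9][C@@H:7](CO)[O:4][C@H:2]1c1ncco1`. The step drawn here, read from left to right, is a hetero-Diels-Alder reaction of a diene with a heterodienophile. Going round the ring at the saddle point, the reacting atoms are C1, C8, C9, C7, O4 and C2, and the transition state is endo. The diene carries a methyl group on C1 and a hydroxymethyl group on C7, and C1-C8 and C9-C7 are its double bonds. The heterodienophile is an aldehyde with an oxazole ring on C2, and C2-O4 is its carbon-oxygen double bond. In the product, C1-C2 is a new bond and C7-O4 is a new bond, so two bonds form. In the same step C1-C8 drops to a single bond, C9-C7 drops to a single bond and C2-O4 drops to a single bond, and C8-C9 rises to a double bond. The methyl group stays on C1, the hydroxymethyl group on C7 and the oxazole ring on C2.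

The saddle point and the minima on both sides were optimised at B3LYP-D3(BJ)/def2-SVP, and each of the other levels here is a single point on those structures. A barrier draws on the saddle point and the separated minima, a reaction energy on the minima alone. How high is the barrier of this step, what separates the two sides in energy, and by how much do these numbers differ from one level to another? Unless the sentence names something else, read every energy as electronic energy at B3LYP-D3(BJ)/def2-SVP in the gas phase and every barrier as measured from the separated molecules. For the level of the optimisation, the calculation gives a barrier of 11.7 kcal/mol above the separated molecules, in electronic energy at B3LYP-D3(BJ)/def2-SVP in the gas phase. Beside it stands a reaction energy of -26.3 kcal/mol between the separate, relaxed molecules of the two sides, in electronic energy at B3LYP-D3(BJ)/def2-SVP in the gas phase.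

What does a single point at B3LYP/6-31G(d) give for this saddle point? The answer is a barrier of 22.3 kcal/mol above the separated molecules, in electronic energy at B3LYP/6-31G(d)//B3LYP-D3(BJ)/def2-SVP in the gas phase. The two sides of the step stand at a reaction energy of -14.4 kcal/mol between the separate, relaxed molecules of the two sides, in electronic energy at B3LYP/6-31G(d)//B3LYP-D3(BJ)/def2-SVP in the gas phase. Set against the level of the optimisation, going from B3LYP-D3(BJ)/def2-SVP to B3LYP/6-31G(d)//B3LYP-D3(BJ)/def2-SVP, in electronic energy in the gas phase, raises the barrier, counted from the separated molecules, by 10.6 kcal/mol.

The next single point uses M06-2X/def2-TZVP. For the saddle point it yields a barrier of 17.4 kcal/mol above the separated molecules, in electronic energy at M06-2X/def2-TZVP//B3LYP-D3(BJ)/def2-SVP in the gas phase. The minima of the two sides come out with a reaction energy of -27.9 kcal/mol between the separate, relaxed molecules of the two sides, in electronic energy at M06-2X/def2-TZVP//B3LYP-D3(BJ)/def2-SVP in the gas phase. Again against the level of the optimisation, going from B3LYP-D3(BJ)/def2-SVP to M06-2X/def2-TZVP//B3LYP-D3(BJ)/def2-SVP, in electronic energy in the gas phase, raises the barrier, counted from the separated molecules, by 5.7 kcal/mol.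

There remains ωB97M-V/def2-TZVP. The saddle point now has a barrier of 16.9 kcal/mol above the separated molecules, in electronic energy at ωB97M-V/def2-TZVP//B3LYP-D3(BJ)/def2-SVP in the gas phase. For the minima the calculation arrives at a reaction energy of -28.5 kcal/mol between the separate, relaxed molecules of the two sides, in electronic energy at ωB97M-V/def2-TZVP//B3LYP-D3(BJ)/def2-SVP in the gas phase. Once more against the level of the optimisation, going from B3LYP-D3(BJ)/def2-SVP to ωB97M-V/def2-TZVP//B3LYP-D3(BJ)/def2-SVP, in electronic energy in the gas phase, raises the barrier, counted from the separated molecules, by 5.2 kcal/mol.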